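Bonds to make and break, read off this step: `[N-:6]=[N+:5]=[O:9].COC(=O)[C:3](CO)=[CH2:4]>>COC(=O)[C@@:3]1(CO)[N:6]=[N:5][O:9][CH2:4]1`.

As drawn, from left to right, this step is a 1,3-dipolar cycloaddition of nitrous oxide to an alkene.

Two bonds form, O9-C4 and N6-C3, and neither atom pair is joined on the left. On the product side O9-N5 drops to a single bond and C4-C3 drops to a single bond, and no atom pair is drawn as severed. The left side has two molecules. One is nitrous oxide, a chain of three atoms, N6, N5 and O9, drawn with double bonds along it, a formal minus charge on N6 and a formal plus charge on N5. The other is an alkene with its double bond between C3 and C4. C4 is a methylene end with two hydrogens. C3 carries a hydroxymethyl group and a methyl ester group, the ester joined through its carbonyl carbon. The right side has one molecule, a neutral five-membered ring running C3, N6, N5, O9, C4 and closing back on C3. Inside that ring the link between N6 and N5 is a double bond. C3 has four neighbours other than hydrogen: N6, C4, the hydroxymethyl carbon and the carbonyl carbon. The product is drawn as one enantiomer, with C3 as its stereocentre.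

Reaction energies are differences between the separate, relaxed molecules of the two sides; the comparison is of electronic energies in the gas phase; one set of geometries, optimised at B3LYP-D3(BJ)/def2-SVP, serves both levels.

From B3LYP-D3(BJ)/def2-SVP to ωB97M-V/def2-TZVP this step's reaction energy goes from -5.4 kcal/mol to -9.5 kcal/mol: the reaction energy shifts by -4.1 kcal/mol.

Within the class, over 152 counted steps, the shift has a median of -5.0 kcal/mol, eight of ten from -6.2 kcal/mol to -3.9 kcal/mol; this step is among those counted and lies inside that span.

Given a further step of the class, the class's rule gives that step's reaction energy at ωB97M-V/def2-TZVP as the one at B3LYP-D3(BJ)/def2-SVP less 5.0 kcal/mol, allowing 1.2 kcal/mol, as far as that span reaches from the median; such a margin covers the move from one level to the other and says nothing of the error left at the second.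

This step by the rule: -5.4 kcal/mol less 5.0 kcal/mol comes to -10.4 kcal/mol; the value computed at ωB97M-V/def2-TZVP is -9.5 kcal/mol; the difference, 0.9 kcal/mol, is inside the margin.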